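`C/[N+:5]([CH2-:6])=[CH:1]\C#N.CC(C)(C)[CH:8]=[CH2:2]`

Both reactions start from the same molecule, `[CH2-:6]/[N+:5](C)=[CH:1]/C#N`, which carries a cyano group on C1, a methyl group on N5 and an unsubstituted methylene end at C6. Its partner is a terminal alkene with a bare methylene end at C2 and one group on C8. In the tert-butyl member the alkene is `[CH2:2]=[CH:8]C(C)(C)C`, and in the cyanomethyl member it is `[CH2:2]=[CH:8]CC#N`. The tert-butyl member has a quaternary carbon on C8, bearing three methyl groups; the cyanomethyl member has a methylene carbon there, bearing a cyano group. C1-C2 and C6-C8 form, and C2-C8 and C1-N5 drop to single bonds. The product ring runs N5, C6, C8, C2, C1, so the varied group sits directly on an atom that gains a bond.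

The forecaster reasoned that the nucleophilic end at C6 would be met better by an alkene slightly poor in electrons near C8. It expected the cyanomethyl group to withdraw electron density through one saturated carbon and to help C6-C8 develop. It expected the tert-butyl group to work in the opposite direction. The forecaster judged that three methyls on the carbon right next to the reacting carbon would cost energy in the endo transition state, while a thin flexible arm would cost much less. The forecaster concluded that both effects would point the same way and that the cyanomethyl member should have the lower barrier; it guessed a figure for that gap too.

Energies are given in electronic energy at ωB97M-V/def2-TZVP//B3LYP-D3(BJ)/def2-SVP in the gas phase, unless something else is named, and a barrier is counted from the separated molecules. Each member's transition state is the endo one; the exo paths are not compared here. On the order of the pair, the blind forecast that the cyanomethyl member would have the lower barrier holds: the barrier in electronic energy above the separated molecules at ωB97M-V/def2-TZVP//B3LYP-D3(BJ)/def2-SVP in the gas phase for the cyanomethyl member, 0.9 kcal/mol, is lower than that for the tert-butyl member, 5.6 kcal/mol. The blind forecast of 3.0 kcal/mol for the gap by which the cyanomethyl member would lie below the other, both barriers taken in electronic energy above the separated molecules at ωB97M-V/def2-TZVP//B3LYP-D3(BJ)/def2-SVP in the gas phase, came out 1.7 kcal/mol too small, which counts as a hit. With the group on C8 as the one change, the barrier in electronic energy above the separated molecules at ωB97M-V/def2-TZVP//B3LYP-D3(BJ)/def2-SVP in the gas phase of the cyanomethyl member lies 4.7 kcal/mol below that of the tert-butyl member.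

The next thing to ask about is C6-C8, the new bond that ends on the carbon bearing the varied group. C6-C8 at the transition state of the cyanomethyl member, 2.34 Å, is shorter than that bond at the transition state of the tert-butyl member, 2.39 Å. The other new bond, C1-C2, joins the cyano-bearing C1 to the methylene end of the alkene. Bond orders are Wiberg bond orders in the IAO basis, at B3LYP-D3(BJ)/def2-SVP. Between the two transition states, the two members are about the same in the C1-C2 distance, the share of its change in bond order that C1-C2 has made and the share of its change in bond order that C6-C8 has made, all at the transition state.

Each member can also be read on its own. C1-C2 at the transition state of the tert-butyl member, 2.40 Å, and C6-C8, 2.39 Å, are about the same, and C1-C2 at the transition state of the cyanomethyl member, 2.41 Å, is longer than C6-C8, 2.34 Å. At the transition state of the tert-butyl member, C6-C8 and C1-C2 are about equally far along, and at the transition state of the cyanomethyl member, C6-C8 and C1-C2 are about equally far along. The transition state is early in both members.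

At the product end of the step, the reaction energy in electronic energy between the separate, relaxed molecules of the two sides at ωB97M-V/def2-TZVP//B3LYP-D3(BJ)/def2-SVP in the gas phase for the tert-butyl member, -65.5 kcal/mol, and that for the cyanomethyl member, -66.0 kcal/mol, are about the same. For the same pair, the barrier in electronic energy above the separated molecules at B3LYP-D3(BJ)/def2-SVP in the gas phase for the cyanomethyl member, -2.3 kcal/mol, is lower than that for the tert-butyl member, 2.3 kcal/mol.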